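`COC(=O)[C@H]1[C@H](C(F)(F)F)[C@@H:4]2[C:5](=O)[O:1][C@H:8]1[CH:6]=[CH:2]2>>O=[C:5]=[O:1].COC(=O)[C@H]1[C@H](C(F)(F)F)[CH:4]=[CH:2][CH:6]=[CH:8]1`

`COC(=O)[C@@H]1[C@@H](Cl)[C@H:4]2[C:5](=O)[O:1][C@@H:8]1[CH:6]=[CH:2]2>>O=[C:5]=[O:1].COC(=O)[C@@H]1[C@@H](Cl)[CH:4]=[CH:2][CH:6]=[CH:8]1`

The two reactions shown share their class: either one, taken from left to right as drawn, is a retro-Diels-Alder loss of carbon dioxide from the bicyclic adduct of a 2-pyrone and an alkene.

The trifluoromethyl member and the chloro member share one frame: the left-hand side is a single molecule, a six-membered carbon ring spanned by a two-atom lactone bridge, and the right-hand side is carbon dioxide plus a cyclohexadiene bearing a methyl ester group. In the bridge, the carbonyl carbon C5 is bonded to C4 and the ring oxygen O1 is bonded to C8. Across the ring from the bridge, C2 and C6 form the alkene, with C2 bonded to C4 and C6 bonded to C8. Two bonds break in each reaction, C4-C5 and C8-O1, and these are the two links between the bridge and the ring. O1-C5 rises to a double bond, which gives carbon dioxide. In the ring, C4-C2 and C6-C8 each rise to a double bond, and C2-C6 drops to a single bond. The one group that is changed stands on the ring carbon bonded to C4: a trifluoromethyl group in the trifluoromethyl member, a chlorine atom in the chloro member. On the left-hand side, that group is next to C4, an atom whose bonds change. On the right-hand side, its carbon is still bonded to C4, now an end of the diene. The ester-bearing carbon stands between the group's carbon and C8.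

Two reaction energies within 1.0 kcal/mol of each other are too close to call; otherwise the more negative one is named as the lower; the four reaction energies are electronic energies, computed for the gas phase; the four numbers rest on the structures optimised at B3LYP-D3(BJ)/def2-SVP; one definition serves both members: right-hand side less left-hand side, taken between the separate, relaxed molecules of the two sides.

Taken at B3LYP/def2-SVP, the reaction energy is -10.0 kcal/mol in the trifluoromethyl member's case and -10.8 kcal/mol in the chloro member's: a difference of 0.8 kcal/mol, too close to call.

At B3LYP-D3(BJ)/def2-SVP the reaction energy of the trifluoromethyl member is -3.5 kcal/mol and that of the chloro member -4.7 kcal/mol; the difference comes to 1.2 kcal/mol, and the lower value belongs to the chloro member.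

Subtracting the trifluoromethyl member's reaction energy from the chloro member's gives the energy of a formal exchange: the chloro member's reaction forwards, the trifluoromethyl member's backwards.

The shifts from B3LYP/def2-SVP to B3LYP-D3(BJ)/def2-SVP are +6.5 kcal/mol (the trifluoromethyl member) and +6.1 kcal/mol (the chloro member); the difference reads -0.8 kcal/mol at B3LYP/def2-SVP and -1.2 kcal/mol at B3LYP-D3(BJ)/def2-SVP and so changes by 0.4 kcal/mol.

Within the class (115 counted pairs from 117 reactions), one reaction energy shifts by 6.0 kcal/mol and a pair's difference by 0.2 kcal/mol (median sizes); in eight pairs out of ten the difference changes by 0.6 kcal/mol at most; a lower member is named at B3LYP/def2-SVP in 59 pairs; at B3LYP-D3(BJ)/def2-SVP that member stays lower in 47, gives way in none, and the call is too close in 12; this pair was itself counted for the class.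

For a pair of the class that was not counted, take the difference at B3LYP-D3(BJ)/def2-SVP to be its value at B3LYP/def2-SVP: within 0.6 kcal/mol of that value eight times out of ten; in 47 of the 59 ranked pairs the lower member stays the same; for a single reaction energy the median shift is 6.0 kcal/mol: at least twice a difference's 0.2 kcal/mol; the accuracy of either level is not what these counts test.

This pair: a change of 0.4 kcal/mol in the difference, within the 0.6 kcal/mol that covers eight pairs in ten; at B3LYP/def2-SVP no lower member can be named, while at B3LYP-D3(BJ)/def2-SVP the chloro member lies lower.

How often such an estimate holds was counted on some computed cases of the class; for further cases it may hold less often.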